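The bonds that have to be made and broken are named by the labels of `COC(=O)CC[CH2:9][C:2](=O)[N:5]=[N+:4]=[N-:6]>>COC(=O)CC[CH2:9][N:5]=[C:2]=O.[N:4]#[N:6]`. The step drawn here, read from left to right, is a Curtius rearrangement. The one new bond is C9-N5, and the two bonds that break are C9-C2 and N5-N4. The reactant `COC(=O)CC[CH2:9][C:2](=O)[N:5]=[N+:4]=[N-:6]` is an open chain with a methyl ester group at one end and an acyl azide group at the other, and three methylene groups link the two. C9 is the methylene carbon bonded to the acyl carbon C2; it bears two hydrogens and the next methylene group of the chain, which leads through one further methylene group to the ester group. C2 bears a doubly bonded oxygen, C9 and N5. N5 is the azide nitrogen bonded to C2: a single bond joins it to C2, a double bond joins it to N4, and it carries no formal charge. N4 carries a formal positive charge and is joined by a double bond to the terminal nitrogen N6, which carries a formal negative charge. The reacting atoms are therefore C9, C2, N5, N4 and N6, and the bonds of the ester group and of the two remaining methylene groups stay as drawn. One molecule gives two. In the isocyanate `COC(=O)CC[CH2:9][N:5]=[C:2]=O`, the C9-N5 bond is new and C2-N5 rises to a double bond: N5 now bears C9 and C2, while C2, doubly bonded to N5 and to its oxygen, now bears no carbon. C9 keeps its two hydrogens and its methylene neighbour. N4-N6 rises to a triple bond, and these two atoms, both free of formal charge now, form the separate molecule `N#N`.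

In this class one molecule passes through the saddle point; level, geometries and harmonic frequencies: B3LYP-D3(BJ)/def2-SVP; an ideal gas, 298.15 K, 1 atm; barriers count from the reactant at its lowest located minimum. From electronic to Gibbs free energy a barrier adds three changes: zero-point energy, thermal enthalpy, and entropy times minus the temperature. The barrier goes from 36.0 kcal/mol in electronic energy to 33.1 kcal/mol in free energy: by -2.9 kcal/mol. By itself the entropy term is -0.6 kcal/mol: on one molecule's way to the saddle point, translation and nearly all rotation stay as they were. In the 220 reactions counted for this class the median correction is -3.6 kcal/mol, four in five from -4.9 kcal/mol to -3.1 kcal/mol; here it lies over that range. Taking 3.6 kcal/mol off the electronic barrier of each of these reactions gave the one in free energy to within 1.3 kcal/mol in at least four cases in five: the margin to keep. For this reaction the median correction gives 32.4 kcal/mol, the computed barrier 33.1 kcal/mol: a gap of 0.7 kcal/mol, inside the margin; the margin is the longer of that range's two sides from the median, so a reaction beyond the end nearer the median can still lie inside it. This step's electronic barrier is better taken from ωB97M-V/def2-TZVP, which on the same geometries gives 28.0 kcal/mol.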